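`C1CO[B:4]([CH2:8][C:3]#[CH:6])O1.CC(C)(F)[CH:2]=[O:9]`

C6-C2, B4-O9 and C8-B4 are the three bonds to watch in this drawing: `C1CO[B:4]([CH2:8][C:3]#[CH:6])O1.CC(C)(F)[CH:2]=[O:9]>>CC(C)(F)[C@H:2]([CH:6]=[C:3]=[CH2:8])[O:9][B:4]1OCCO1`. C6-C2 and B4-O9 form, and C8-B4 breaks. As drawn, from left to right, this step is a propargylboration of an aldehyde, in which the far end of the triple bond takes the carbonyl carbon over a ring of six. Partner A is `[CH:6]#[C:3][CH2:8][B:4]1OCCO1`, which bears C3, B4, C6 and C8, and partner B is `CC(C)(F)[CH:2]=[O:9]`, which bears C2 and O9.

Look at what each bottle brings. Partner A carries its boron in a five-membered ring with two oxygens and two ring carbons. Outside that ring, B4 holds the methylene carbon C8, C8 is joined to C3, and C3 is triple-bonded to the end carbon C6. In partner B, C2 is the aldehyde carbon, double-bonded to O9, and the carbon next to it carries a fluorine and two methyl groups. Comparing the two sides of the drawing, O9-C2 drops to a single bond, C3-C8 rises to a double bond, and the triple bond C6-C3 ends up as a double bond.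

A drawing leaves plenty open. Does the boron pick up the oxygen well ahead of the new carbon-carbon bond, or do they move in step? Does the path stop anywhere on the way over? Which partner hands over electrons, and who pays for the bending?

By bond order is meant the Wiberg bond order in the IAO basis, by charge the IAO charge.

Start with the geometry at the saddle point, where the optimised structure has lengths of 2.23 Å for C6-C2 and 1.55 Å for B4-O9 and 1.72 Å for C8-B4 at the transition state. How far has each bond come? B4-O9 has covered 60% of the way to its product bond order. C6-C2 has covered 28% of the way to its product bond order. For the bond being broken, C8-B4 has covered 26% of the way to its product bond order. Along the path C8-B4 lags behind B4-O9. Looking straight at the two new bonds, the bond order of C6-C2 at the transition state, 0.28, is smaller than that of B4-O9, 0.68. Across the whole set, the three forming and breaking bonds have made 38% of their change in bond order on average at the transition state, and the transition state is early. Does anything sit between the two ends? In the calculation, the path has a single stage. The saddle point has a single imaginary frequency of 250i cm-1, and of the stretching of the three forming and breaking bonds in the imaginary mode, C6-C2 makes up 85%.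

Now the electrons. Partner B has given up 0.11 e of charge at the transition state, and partner A has taken up 0.11 e of charge at the transition state. Which pairing of orbitals has the narrower gap? Here the gap from the HOMO of partner A to the LUMO of partner B at B3LYP-D3(BJ)/def2-SVP, 5.7 eV, is smaller than the gap from the HOMO of partner B to the LUMO of partner A at B3LYP-D3(BJ)/def2-SVP, 8.2 eV.

Next comes the bill. Energies are given in electronic energy with zero-point energy at B3LYP-D3(BJ)/def2-SVP in the gas phase and a barrier is counted from the separated molecules, unless something else is named. What does it take to bend each partner into shape? Here the electronic distortion energy of partner B at B3LYP-D3(BJ)/def2-SVP in the gas phase, 9.3 kcal/mol, is smaller than that of partner A, 35.8 kcal/mol. Paying for that bending is an electronic interaction energy of -47.1 kcal/mol between the two distorted partners at the transition state at B3LYP-D3(BJ)/def2-SVP in the gas phase.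

How high is the climb? The calculation gives a -0.4 kcal/mol barrier at B3LYP-D3(BJ)/def2-SVP in the gas phase, in electronic energy with zero-point energy, above the separated molecules. Beside it stands a 9.7 kcal/mol barrier at B3LYP-D3(BJ)/def2-SVP in the gas phase, in electronic energy with zero-point energy, above the complex of the two partners. One caution: in a basis of this size each partner borrows the other's basis functions once the two are close, which lowers the complex and the transition state by a few kcal/mol against the separated molecules (basis-set superposition). The separated molecules first bind to a complex that lies 10.1 kcal/mol below them; the saddle point lies above that complex and below the separated molecules: hence the minus sign.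

Where does the step end? The computed end point is a reaction energy of -46.1 kcal/mol at B3LYP-D3(BJ)/def2-SVP in the gas phase, in electronic energy with zero-point energy, between the separate, relaxed molecules of the two sides.

One last check on the climb is worth making. Level after level on the same structures (the saddle point and the minima on both sides, from B3LYP-D3(BJ)/def2-SVP), the barrier in electronic energy with zero-point energy above the separated molecules in the gas phase reads -0.4 kcal/mol at B3LYP-D3(BJ)/def2-SVP, 5.7 kcal/mol at B3LYP-D3(BJ)/def2-TZVP and 2.9 kcal/mol at ωB97X-D/def2-SVP.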